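`c1ccc([C:9]#[N+:1][CH2-:5])cc1.Fc1c(F)c(F)c([C:3]#[CH:7])c(F)c1F`

Bonds to make: C9-C3 and C5-C7, two new carbon-carbon bonds, and no bond is drawn as breaking. C3-C7 is a triple bond in the alkyne and a double bond on the right-hand side. The step as drawn: `c1ccc([C:9]#[N+:1][CH2-:5])cc1.Fc1c(F)c(F)c([C:3]#[CH:7])c(F)c1F>>Fc1c(F)c(F)c([C:3]2=[CH:7][CH2:5][N:1]=[C:9]2c2ccccc2)c(F)c1F`

The step drawn here, read from left to right, is a 1,3-dipolar cycloaddition of a nitrile ylide to an alkyne.

Reading the left-hand molecule: C9 carries the phenyl ring and is triply bonded to N1, which has the formal plus charge. C5 is the methylene end, attached to N1, and it has the formal minus charge. Reading the alkyne: C3 carries the pentafluorophenyl ring, and C7 is the terminal carbon with its hydrogen. So C5 pairs with the terminal carbon C7, and C9 pairs with the substituted carbon C3. Each new bond joins the two molecules.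

The product has a five-membered ring. Going round it: C3, C7, C5, N1, C9, and back to C3. C5 keeps its two hydrogens, C7 keeps its one, and N1 ends up double bonded to C9. The formal charges are gone. The drawing keeps both aryl rings as they are, as substituents on C3 and C9.

Two things are open: where on the path the transition state lies, and whether the two new bonds change together or one after the other.

Conventions for these notes: unless something else is named, an energy here is an electronic energy at B3LYP-D3(BJ)/def2-SVP in the gas phase, and a barrier is counted from the complex of the two partners. Also, by bond order is meant the Wiberg bond order in the IAO basis.

Watch C5 against C7 and C9 against C3 along the path. 3% into the stretch of the path in which the bonds change, the electronic energy at B3LYP-D3(BJ)/def2-SVP in the gas phase stands at 7.6 kcal/mol above the complex of the two partners; C9-C3 is 2.82 Å long (bond order 0.04), C5-C7 is 2.71 Å long (0.08).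

Where does the transition state lie? The transition state comes at 24% of the stretch of the path in which the bonds change. At that saddle point the calculation gives a barrier of 10.4 kcal/mol in electronic energy above the complex of the two partners at B3LYP-D3(BJ)/def2-SVP in the gas phase. Beside it stands a barrier of 13.5 kcal/mol in electronic energy above the complex of the two partners at ωB97M-V/def2-TZVP//B3LYP-D3(BJ)/def2-SVP in the gas phase.

How far have the forming bonds come at that point? The two forming bonds have made 18% of their change in bond order at the transition state, on average: by that measure (under 40% early, over 60% late) it is early; where it lies on the way, in per cent of the stretch, is another measure.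

Do C5-C7 and C9-C3 change together or one after the other? Along the path C5-C7 changes before C9-C3. C5-C7 reaches half of its change at 39% of the stretch of the path in which the bonds change, and C9-C3 reaches half of its change at 67% of that stretch. The path has a single stage.

Back to C5 with C7 and C9 with C3. 73% into the stretch of the path in which the bonds change, the electronic energy at B3LYP-D3(BJ)/def2-SVP in the gas phase stands at 30.5 kcal/mol below the complex of the two partners; C9-C3 is 2.09 Å long (bond order 0.61), C5-C7 is 1.60 Å long (0.94). At 73% of that stretch the path is not yet at its end: the energy there lies 50.1 kcal/mol above the minimum at the product end of the path. Computed over the whole path, the step has a reaction energy of -80.6 kcal/mol in electronic energy between the minima at the two ends of the path at B3LYP-D3(BJ)/def2-SVP in the gas phase. This step's reaction energy is better taken from ωB97M-V/def2-TZVP, which on the same geometries gives -87.7 kcal/mol.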